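Reading the drawing for the methyl member: `C[C:3]([CH:4]=[CH2:7])=[CH2:2].CN(C)C(=O)C[CH:5]=[O:6]>>CN(C)C(=O)C[C@@H:5]1[CH2:7][CH:4]=[C:3](C)[CH2:2][O:6]1`. The fluoro member starts from `[CH2:7]=[CH:4][C:3](=[CH2:2])F` and has fluorine on C3 where the methyl member has its methyl group. The partner `CN(C)C(=O)C[CH:5]=[O:6]` is the same in both, and its C5 bears the chain with the dimethylamide group. Two bonds form, C7-C5 and C2-O6, and a ring of six atoms closes. C5-O6 drops to a single bond, C7-C4 and C3-C2 drop to single bonds, and C4-C3 rises to a double bond. C3 forms no new bond of its own. The varied group therefore sits next to C2, one end of a forming bond.

From the structures one would expect the methyl group to donate mildly and lift the diene's occupied pi orbital, which should speed reaction with the carbonyl. The forecaster reasoned that fluorine would withdraw on balance and give a poorer nucleophile. It also reasoned that O6 closing onto C2 would bring its lone pairs close to those of fluorine. It thought methyl would impose no such repulsive contact. The forecaster concluded that the methyl diene should have the lower barrier. It also guessed a size for the gap between the two.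

The setting, unless another is named: electronic energy, ωB97M-V/def2-TZVP//B3LYP-D3(BJ)/def2-SVP, the gas phase, with a barrier measured from the separated molecules. The blind forecast that the methyl member would have the lower barrier holds: the barrier in electronic energy above the separated molecules at ωB97M-V/def2-TZVP//B3LYP-D3(BJ)/def2-SVP in the gas phase for the fluoro member, 26.5 kcal/mol, is higher than that for the methyl member, 25.1 kcal/mol. For the pair, the barrier in electronic energy above the separated molecules at ωB97M-V/def2-TZVP//B3LYP-D3(BJ)/def2-SVP in the gas phase of the fluoro member lies 1.4 kcal/mol above that of the methyl member. The blind forecast of 2.0 kcal/mol for the gap by which the methyl member would lie below the other, both barriers taken in electronic energy above the separated molecules at ωB97M-V/def2-TZVP//B3LYP-D3(BJ)/def2-SVP in the gas phase, came out 0.6 kcal/mol too large, which counts as a hit.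

Now each transition state. The reacting atoms form a ring of six atoms there, exo in both members. Bond orders are Wiberg bond orders in the IAO basis and charges are IAO charges, at B3LYP-D3(BJ)/def2-SVP. Along the path, the transition state is central in both members. Take the two forming bonds, C2-O6 beside the group and then C7-C5 at the other end of the diene, along with the charges on the atoms around them. The two members are about the same in the share of its change in bond order that C7-C5 has made, the share of its change in bond order that C2-O6 has made, the charge on C7, the charge on C5 and the charge on O6, all at the transition state.

C2 itself is the next thing to look at. The charge on C2 at the transition state of the fluoro member, -0.17 e, is more negative than that at the transition state of the methyl member, -0.14 e.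

Then the products, where the step ends. The reaction energy in electronic energy between the separate, relaxed molecules of the two sides at ωB97M-V/def2-TZVP//B3LYP-D3(BJ)/def2-SVP in the gas phase for the methyl member, -28.7 kcal/mol, is lower than that for the fluoro member, -26.8 kcal/mol.

One more look, with the method that supplied the geometries: the barrier in electronic energy above the separated molecules at B3LYP-D3(BJ)/def2-SVP in the gas phase for the fluoro member, 19.8 kcal/mol, is higher than that for the methyl member, 18.1 kcal/mol.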